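`C/[C:8](O)=[C:6](/C)N[CH:5]=[O:9]`

A hydroxyl group and a methyl group sit on C8, and a methyl group and a nitrogen sit on C6, in the reaction `C/[C:8](O)=[C:6](/C)N[CH:5]=[O:9]>>C[C:8]1(O)[O:9][CH:5]2N[C:6]21C`. A carbon-carbon bond forms, a carbon-oxygen bond forms, a carbon-carbon double bond becomes a single bond and a carbon-oxygen double bond becomes a single bond: this pattern the step shares with the other members of its class, steps that start from one molecule, all from a public data set, all recomputed alike. Membership goes by the changing bonds and by which of them share an atom, not by what else the molecule bears; the largest member has 9 non-hydrogen atoms. The reactant is a single open-chain molecule, an enol that is also a formamide: the nitrogen on C6 bears one hydrogen and links C6 to the formyl carbon C5, which bears one hydrogen and the doubly bonded oxygen O9. C6 and C5 stand one atom apart, with the nitrogen between them, and the double bonds C8-C6 and C5-O9 are joined through that nitrogen. In the step, C6-C5 forms, C8-O9 forms, C8-C6 drops to a single bond and C5-O9 drops to a single bond. At the saddle point the reacting atoms C8, C6, C5 and O9 form a ring of four atoms. The product is bicyclic: a three-membered ring of C6, the nitrogen and C5 shares the new C6-C5 bond with a four-membered ring of C8, O9, C5 and C6. C8 now bears the hydroxyl group, the methyl group, O9 and C6, and C5 bears its hydrogen, the nitrogen, O9 and C6. Gas phase, electronic energies, barriers from the minimum at the reactant end of the path; the geometries come from B3LYP-D3(BJ)/def2-SVP. This step's barrier reads 76.1 kcal/mol at B3LYP-D3(BJ)/def2-SVP and 71.8 kcal/mol at ωB97M-V/def2-TZVP, a move by -4.3 kcal/mol. Among the 118 steps of its class computed alike the median move is -2.7 kcal/mol; between -4.7 kcal/mol and -1.2 kcal/mol lie eight of ten: this step lies inside that span. In eight of ten or more of these steps the class's median, added to the barrier at B3LYP-D3(BJ)/def2-SVP, gave the barrier at ωB97M-V/def2-TZVP to within 2.0 kcal/mol: on a next step of the class computed alike allow for that much. Taken as it is, this step's barrier at B3LYP-D3(BJ)/def2-SVP misses the one at ωB97M-V/def2-TZVP by 4.3 kcal/mol; the sum with the median, 73.4 kcal/mol, is 1.6 kcal/mol off, within the allowance. This step is one of the 118 steps counted.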